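`N[C:1](N)=[N:4]O.C[CH:9]=[CH2:8]`

Two amino groups sit on C1 and a hydroxyl group on N4 of one molecule, a methyl group sits on C9 of the other, and C8 is a methylene end: `N[C:1](N)=[N:4]O.C[CH:9]=[CH2:8]>>C[CH:9]1[N:4](O)[C:1](N)(N)[CH2:8]1`.

The steps classed with this one are steps that start from two molecules, taken from a public data set and computed anew; they share one pattern of bonds with it: a carbon-carbon bond forms, a carbon-nitrogen bond forms, a carbon-carbon double bond becomes a single bond and a carbon-nitrogen double bond becomes a single bond. Of a structure only the changing bonds, and which of them have an atom in common, decide on membership; 10 non-hydrogen atoms is the largest member's size.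

What are the two molecules? One is hydroxyguanidine, in which C1 has three neighbours: the two amino nitrogens and N4, joined to it by a double bond. N4 carries the hydroxyl oxygen. The other is propene, whose double bond joins C9, bearing the methyl group and one hydrogen, to C8, bearing two hydrogens.

Which bonds change? Between the molecules, C8-C1 forms, joining the methylene end to the carbon with the two amino groups, and C9-N4 forms, joining the methyl-bearing carbon to the nitrogen with the hydroxyl group. Within them, C9-C8 drops to a single bond and C1-N4 drops to a single bond.

What is new in the product? It holds a four-membered ring, an azetidine, in which C1 is a saturated carbon bearing both amino groups, N4 a ring nitrogen bearing the hydroxyl group, C9 a ring carbon bearing the methyl group and one hydrogen, and C8 a ring methylene.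

Barriers from the separated molecules, in electronic energy, in the gas phase, on geometries optimised at B3LYP-D3(BJ)/def2-SVP. -6.5 kcal/mol: by so much this step's barrier moves from B3LYP/def2-SVP, 61.0 kcal/mol, to B3LYP-D3(BJ)/def2-SVP, 54.5 kcal/mol. Over 85 steps of the class, computed alike, that change has a median of -7.2 kcal/mol; its middle eight tenths run from -8.4 kcal/mol to -5.9 kcal/mol: this step lies inside that span. What carries over to a next step computed alike is the barrier at B3LYP/def2-SVP plus the class's median, with an allowance of 1.3 kcal/mol, as an estimate of the barrier at B3LYP-D3(BJ)/def2-SVP: eight of ten or more of the counted steps lay inside. Left as it stands, this step's 61.0 kcal/mol at B3LYP/def2-SVP lies 6.5 kcal/mol from its barrier at B3LYP-D3(BJ)/def2-SVP; adding the median gives 53.8 kcal/mol and leaves 0.7 kcal/mol: within the allowance. This step belongs to the 85 steps counted.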